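In `C[C:5]1=[CH:3][CH2:6][CH:2]=[C:4](c2ccco2)[CH2:9]1>>C[c:5]1[cH:3][cH:6][cH:2][c:4](-c2ccco2)[cH:9]1.[H][H]`, the methyl group on C5 and the furyl group on C4 stand next to C9, while the neighbours of C6 are C3 and C2, each carrying one hydrogen. As drawn, from left to right, this step is a loss of dihydrogen from a cyclohexa-1,4-diene to an arene. The left side holds one molecule, a carbon ring with double bonds between C3 and C5 and between C2 and C4. Its furyl group is joined to C4 through the furan carbon next to the ring oxygen. The right side holds two molecules: the arene, a benzene ring with the methyl group on C5, the furyl group on C4 and C9 between those two carbons, and dihydrogen, made up of H6 and H9. C6 and C9 carry two hydrogens each in the diene and one each in the arene; H6 is drawn on C6 and H9 on C9. H6-H9 is the new bond on the product side, and H6-C6 and C9-H9 are gone. C6-C3, C6-C2, C5-C9 and C9-C4, drawn single in the diene, gain double-bond character as ring bonds of the arene. C3-C5 and C4-C2, drawn double in the diene, are ring bonds of the arene as well. Only the level of the energy changes: the geometries are those of B3LYP-D3(BJ)/def2-SVP; the energies are electronic, in the gas phase; each reaction energy is taken between the separate, relaxed molecules of the two sides. For this step the calculation gives a reaction energy of 1.0 kcal/mol at B3LYP-D3(BJ)/def2-SVP and of 3.7 kcal/mol at ωB97M-V/def2-TZVP: the reaction energy shifts by +2.7 kcal/mol. Among the 117 steps counted for this class, the median shift is +2.7 kcal/mol, with eight of ten between +2.3 kcal/mol and +3.5 kcal/mol; among those counted, this step lies inside that span. With a further step of this class in hand, its reaction energy at B3LYP-D3(BJ)/def2-SVP plus 2.7 kcal/mol stands for the one at ωB97M-V/def2-TZVP, with a margin of 0.8 kcal/mol (how far the span above reaches from its median); the margin is on the shift between the two levels alone, not on how accurate either level is. On this step 1.0 kcal/mol plus 2.7 kcal/mol gives 3.7 kcal/mol, which is the value computed at ωB97M-V/def2-TZVP to the tenth.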